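Reacting atoms first, straight from the drawing: `CCO[C:7]1=[CH:13][CH:12]=[C:9](C)[CH2:8][CH2:6]1.Cl[C:4]#[CH:3]>>CCO[c:7]1[cH:13][cH:12][c:9](C)[cH:8][cH:6]1.Cl[CH:4]=[CH2:3]`.

The ring is six-membered. C8 and C6 are its two saturated carbons, bonded to each other; C8 carries H8 and C6 carries H6. Next to C8 stands C9 with the methyl group, and next to C6 stands C7 with the ethoxy group. C7, C13, C12 and C9 make up the diene of the ring. On the other molecule, C4 carries the chlorine and C3 carries a hydrogen, and the two are joined by a triple bond.

The step drawn here, read from left to right, is a transfer of two hydrogens from a cyclohexadiene to an alkyne, drawn as one step.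

Reading the two sides against each other, H8 leaves C8 for C3, and H6 leaves C6 for C4. So H8-C3 and H6-C4 form, while H8-C8 and C6-H6 break. C8-C6 gains double-bond character, and the ring on the right is a benzene ring with the ethoxy and methyl groups on C7 and C9. C3-C4 is drawn triple on the left and double on the right.

The saddle point and the minima on both sides were optimised at B3LYP-D3(BJ)/def2-SVP. Every other level in these notes is a single point on those geometries. How high is this one saddle point at each level? Which way, and by how much, does each other level differ from the geometry's own?

For what comes next, unless something else is named, barriers are counted from the separated molecules and given in electronic energy, in the gas phase, at B3LYP-D3(BJ)/def2-SVP.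

Take the basis set on its own: with B3LYP-D3(BJ)/def2-SVP as the reference, B3LYP-D3(BJ)/def2-TZVP//B3LYP-D3(BJ)/def2-SVP gives a barrier, counted from the separated molecules, that is 4.1 kcal/mol higher, in electronic energy in the gas phase. Next, a different functional with a different basis set: with B3LYP-D3(BJ)/def2-SVP as the reference, M06-2X/6-31G(d)//B3LYP-D3(BJ)/def2-SVP gives a barrier, counted from the separated molecules, that is 9.5 kcal/mol higher, in electronic energy in the gas phase. Then a third functional: with B3LYP-D3(BJ)/def2-SVP as the reference, ωB97X-D/def2-TZVP//B3LYP-D3(BJ)/def2-SVP gives a barrier, counted from the separated molecules, that is 9.6 kcal/mol higher, in electronic energy in the gas phase.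

Now the barriers themselves, in the same order of levels. Keeping the structures of the saddle point and of the minima on both sides as B3LYP-D3(BJ)/def2-SVP gave them, the barrier in electronic energy above the separated molecules in the gas phase is 22.8 kcal/mol at B3LYP-D3(BJ)/def2-SVP, 26.9 kcal/mol at B3LYP-D3(BJ)/def2-TZVP, 32.3 kcal/mol at M06-2X/6-31G(d) and 32.4 kcal/mol at ωB97X-D/def2-TZVP.

One more quantity for these notes is the energy between the two sides of the step. What is it at each of the four levels? In the same order, the first entry is a reaction energy that comes to -55.9 kcal/mol in electronic energy between the separate, relaxed molecules of the two sides at B3LYP-D3(BJ)/def2-SVP in the gas phase. Next comes a reaction energy that comes to -55.5 kcal/mol in electronic energy between the separate, relaxed molecules of the two sides at B3LYP-D3(BJ)/def2-TZVP//B3LYP-D3(BJ)/def2-SVP in the gas phase. Then comes a reaction energy that comes to -54.1 kcal/mol in electronic energy between the separate, relaxed molecules of the two sides at M06-2X/6-31G(d)//B3LYP-D3(BJ)/def2-SVP in the gas phase, and the fourth entry is a reaction energy that comes to -53.3 kcal/mol in electronic energy between the separate, relaxed molecules of the two sides at ωB97X-D/def2-TZVP//B3LYP-D3(BJ)/def2-SVP in the gas phase.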